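The question is this: for the reaction `CCOc1cc[n:6]cc1.COC(=O)[CH2:7][Br:1]>>CCOc1cc[n+:6]([CH2:7]C(=O)OC)cc1.[Br-:1]`, where does the transition state lie on the path, and how high is the barrier?

Start from the structures as drawn. One partner, `CCOc1cc[n:6]cc1`, is a ring of six atoms, five carbons and one nitrogen, with an ethoxy group on one ring carbon. The ethoxy group is joined to the ring through its oxygen. N6 is the ring nitrogen. It stands opposite the ring carbon that bears the ethoxy group, its two neighbours are ring carbons with one hydrogen each, and it carries no substituent. The other partner, `COC(=O)[CH2:7][Br:1]`, is an open chain. C7 is its methylene carbon: it bears two hydrogens and Br1, and its fourth bond goes to the carbonyl carbon of the methyl ester group. Br1 has C7 as its only neighbour.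

The right-hand side holds `CCOc1cc[n+:6]([CH2:7]C(=O)OC)cc1` and `[Br-:1]`. There N6 carries a positive formal charge and has C7 as its substituent, while Br1 stands alone with a negative formal charge. The ethoxy group stands on the same ring carbon on both sides, and the ester group stays on C7. N6-C7 forms and C7-Br1 breaks; these are the only two bonds that change.

As drawn, from left to right, this step is a Menshutkin-type alkylation of an azine at nitrogen by an alkyl halide.

The path runs in one stage.

For the energies that come next, barriers are counted from the complex of the two partners; unless something else is named they are given in electronic energy, in a conductor-like polarizable continuum model of acetonitrile, at B3LYP-D3(BJ)/ma-def2-SVP (with p functions on hydrogen); the geometries were optimised in that medium too. For the two changing bonds, the bond orders are of Wiberg's kind, in the IAO basis.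

The atoms to look at on the way up are N6, C7 and Br1. In the calculation, 24% into the stretch of the path in which the bonds change, the electronic energy at B3LYP-D3(BJ)/ma-def2-SVP (with p functions on hydrogen) in a conductor-like polarizable continuum model of acetonitrile stands at 7.9 kcal/mol above the complex of the two partners; N6-C7 is 2.30 Å long (bond order 0.17), C7-Br1 is 2.24 Å long (0.71).

Where does the transition state lie? The transition state comes at 40% of the stretch of the path in which the bonds change.

How far have the bond changes come there? Judged by how far the bond changes have come at the transition state, 38% on average (under 40% early, over 60% late), the transition state is early; the per cent of the stretch says where it lies on the way, which is another measure.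

How high is the barrier at this saddle point? The calculation gives a 9.7 kcal/mol barrier in electronic energy above the complex of the two partners at B3LYP-D3(BJ)/ma-def2-SVP (with p functions on hydrogen) in a conductor-like polarizable continuum model of acetonitrile, and beside it stands a 15.6 kcal/mol barrier in electronic energy above the complex of the two partners at ωB97M-V/def2-TZVP//B3LYP-D3(BJ)/ma-def2-SVP (with p functions on hydrogen) in a conductor-like polarizable continuum model of acetonitrile.

Beyond the saddle point, look again at N6, at C7 and at Br1. On the computed path, 75% into the stretch of the path in which the bonds change, the electronic energy at B3LYP-D3(BJ)/ma-def2-SVP (with p functions on hydrogen) in a conductor-like polarizable continuum model of acetonitrile stands at 2.2 kcal/mol below the complex of the two partners; N6-C7 is 1.79 Å long (bond order 0.71), C7-Br1 is 2.72 Å long (0.14). At 75% of that stretch the path is not yet at its end: the energy there lies 25.7 kcal/mol above the minimum at the product end of the path. Computed over the whole step, the reaction comes out as a -27.9 kcal/mol reaction energy in electronic energy between the minima at the two ends of the path at B3LYP-D3(BJ)/ma-def2-SVP (with p functions on hydrogen) in a conductor-like polarizable continuum model of acetonitrile.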